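Picture the forecaster looking at `C=N/C(C)=C(/O)CC` for the first time, with nothing else at hand. The forecaster thought at once of an alkyl group wandering from one end of a three-atom unit to the other. You can read that off the drawing yourself. In the labelled form `C/C([N:4]=[CH2:2])=[C:8](\O)[CH2:3]C` the methylene carbon C3 of the ethyl group is bonded to the enol carbon C8. C8 carries the hydroxyl group and is doubly bonded to the carbon that bears the methyl group, and that carbon in turn is bonded to the imine nitrogen N4. What has to happen? C3-C8 breaks and C3-N4 forms, and the product is `CC([N:4]([CH2-:2])[CH2:3]C)=[C:8]=[OH+]`. Count the reacting atoms around the loop, namely C3, C8, the methyl-bearing carbon and N4, and you have a ring of four atoms at the transition state.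

Now look at the product as drawn. It carries a formal positive charge on the oxygen and a formal negative charge on the methylene carbon C2, which stays attached to N4. The forecaster reasoned that such a charge-separated product should lie well above the neutral reactant. From there the forecaster inferred that the transition state would look like the product. It reasoned that the breaking bond would be stretched a good way, and that the forming bond would be the shorter of the two. On the barrier, the forecaster argued that a saturated carbon would have to bridge two distant termini in one motion. It thought that the hydroxyl and methyl groups would offer no help to that motion. The forecaster concluded that the barrier should exceed ordinary sigmatropic values.

So much for the reasoning from structures alone. What does the calculation give? Begin with the geometry. The starting bond is an ordinary single bond, with C3-C8 measuring 1.50 Å at the reactant end of the path, and the new bond ends as C3-N4 measuring 1.49 Å at the product end of the path. Between these ends, the path has a single stage. At the saddle point the calculation finds 2.08 Å for C3-N4 and 2.35 Å for C3-C8 at the transition state, and the structure has a single imaginary frequency of 502i cm-1. Which stretch carries that mode? In the calculation C3-N4 makes up 70% of the stretching of the two forming and breaking bonds in the imaginary mode.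

How far have the bonds changed at that point? A word on terms: the bond orders are of Wiberg's kind, in the IAO basis and the charges are IAO charges, at B3LYP-D3(BJ)/def2-SVP. The calculation gives a bond order of 0.39 for C3-N4 at the transition state and a bond order of 0.42 for C3-C8. You may also ask about the imine bond, and there the calculation gives a bond order of 1.74 for C2-N4. On the scale of progress, the two forming and breaking bonds have made 51% of their change in bond order on average. The charges tell you where the electrons sit along the way. For the enol carbon the calculation gives 0.22 e on C8 at the reactant end of the path and -0.06 e on C8 at the transition state. For the nitrogen it gives -0.25 e on N4 at the reactant end of the path and -0.08 e on N4 at the transition state.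

Now you need energies, and a convention for them: what follows is electronic energy at ωB97M-V/def2-TZVP on geometries from B3LYP-D3(BJ)/def2-SVP in the gas phase wherever nothing else is named, with each barrier counted from the minimum at the reactant end of the path. How high is the climb? The calculation gives a barrier of 100.0 kcal/mol in electronic energy above the minimum at the reactant end of the path at ωB97M-V/def2-TZVP//B3LYP-D3(BJ)/def2-SVP in the gas phase. For the product side it gives a reaction energy of 54.8 kcal/mol in electronic energy between the minima at the two ends of the path at ωB97M-V/def2-TZVP//B3LYP-D3(BJ)/def2-SVP in the gas phase. Does the choice of functional matter for the barrier? According to the calculation, the same saddle point gives a barrier in electronic energy above the minimum at the reactant end of the path in the gas phase of 94.3 kcal/mol at B3LYP-D3(BJ)/def2-SVP, 100.9 kcal/mol at M06-2X/def2-TZVP and 100.0 kcal/mol at ωB97M-V/def2-TZVP.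

That leaves the reckoning, item by item. On the forming bond: the blind forecast of 2.02 Å for C3-N4 at the transition state came out 0.06 Å too short, which counts as a hit. On the breaking bond: the forecast of 2.20 Å for C3-C8 came out 0.15 Å too short, which counts as a hit. On the position of the saddle point along the path: the blind forecast that the transition state would be late does not hold: the saddle point is central. On the barrier: the blind forecast of 70.0 kcal/mol for the barrier in electronic energy above the minimum at the reactant end of the path at ωB97M-V/def2-TZVP//B3LYP-D3(BJ)/def2-SVP in the gas phase came out 30.0 kcal/mol too low.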